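Begin with what sits on and next to the reacting atoms, and you can read all of it off the reaction as drawn: `[CH:9]#[N+:7][O-:3].O=C1CCC[CH:5]=[C:1]1Cl>>O=C1CCC[C@@H:5]2[O:3][N:7]=[CH:9][C@:1]12Cl`. As drawn, from left to right, this step is a 1,3-dipolar cycloaddition of a nitrile oxide to an alkene. What is the small molecule? It is a chain of three heavy atoms, C9, N7 and O3. C9 carries one hydrogen and is joined to N7 by a triple bond. N7 bears a formal positive charge, and O3, at the end of the chain, bears a formal negative charge. And the other molecule? It is a six-membered carbon ring holding a ketone, three methylene groups in a row and one double bond, C1-C5. C1 carries a chlorine and stands directly beside the ketone carbon. C5 carries one hydrogen and stands beside a methylene group. Which end of the chain bonds to which alkene carbon? As drawn, the carbon end, C9, bonds to the chlorine-bearing C1, and the oxygen end, O3, bonds to C5. Two bonds form, then: C9-C1 and O3-C5. C9-N7 drops to a double bond, and C1-C5 drops to a single bond. What is new in the product? A second ring, fused to the old one at C1-C5 and closed through O3, N7 and C9, and no formal charges remain. C1 now bears the chlorine, the ketone carbon, C5 and C9. C5 now bears O3, its hydrogen, C1 and the methylene group. Geometries from B3LYP-D3(BJ)/def2-SVP; on them electronic energies in the gas phase, barriers from the separated molecules. Between B3LYP-D3(BJ)/def2-SVP and ωB97M-V/def2-TZVP this step's barrier moves by +3.7 kcal/mol: from 9.8 kcal/mol to 13.5 kcal/mol. Eight of ten of the 1,453 steps of its class computed alike show a move between +3.8 kcal/mol and +5.7 kcal/mol, with a median of +4.9 kcal/mol: this step lies under the lower end of that span. In eight of ten or more of these steps the class's median, added to the barrier at B3LYP-D3(BJ)/def2-SVP, gave the barrier at ωB97M-V/def2-TZVP to within 1.1 kcal/mol: on a next step of the class computed alike allow for that much. Held against this step: the sum, 14.7 kcal/mol, lies 1.2 kcal/mol from the barrier at ωB97M-V/def2-TZVP, 13.5 kcal/mol: outside the allowance.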